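Start with what you can read off the drawing, before anyone quotes you an energy. Here is the step as drawn: `CS[C:6](=[S:2])[O:8][CH2:3][C@H:1](F)C=O>>CS[C:6]([SH:2])=[O:8].O=C[C:1](F)=[CH2:3]`. What sits on the reacting atoms? C1 carries a fluorine, an aldehyde group and the hydrogen H1. Its neighbour C3 is a methylene end, bound to O8. O8 leads on to C6, and C6 bears the doubly bound sulfur S2 and a methylthio group.

The step drawn here, read from left to right, is a Chugaev elimination.

So what has to change? The H1-S2 bond forms, the H1-C1 bond breaks and the C3-O8 bond breaks. C1-C3 rises to a double bond, O8-C6 rises to a double bond, and C6-S2 drops to a single bond. You can trace the loop yourself: at the transition state the reacting atoms form a ring of six atoms.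

How high should the climb be? The forecaster pictured the electrons moving round that ring in one cyclic flow. The forecaster reasoned that the aldehyde group and the fluorine should stabilise the partial negative charge developing at C1 as H1 departs. Both groups should also stabilise the emerging double bond, so the forecaster expected a barrier below that of a plain alkyl case.

And the balance of the whole step? The forecaster reasoned that the bonds lost should be roughly offset by the bonds gained. Turning the thiocarbonyl into a carbonyl should help, and the conjugated fluorinated product should help too. The forecaster expected a mildly uphill step.

Now you need a convention for the energies: unless something else is named, barriers are counted from the reactant at its lowest located minimum and given in electronic energy, in the gas phase, at ωB97M-V/def2-TZVP//B3LYP-D3(BJ)/def2-SVP. For this saddle point the calculation gives a 44.4 kcal/mol barrier at ωB97M-V/def2-TZVP//B3LYP-D3(BJ)/def2-SVP in the gas phase, in electronic energy, above the reactant at its lowest located minimum. The blind forecast of 34.0 kcal/mol for the barrier in electronic energy above the reactant at its lowest located minimum at ωB97M-V/def2-TZVP//B3LYP-D3(BJ)/def2-SVP in the gas phase was 10.4 kcal/mol too low.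

What do other levels say on the same structures? Keeping the structures of the saddle point and of the minima on both sides as B3LYP-D3(BJ)/def2-SVP gave them, the barrier in electronic energy above the reactant at its lowest located minimum in the gas phase is 37.9 kcal/mol at B3LYP-D3(BJ)/def2-SVP, 48.4 kcal/mol at M06-2X/6-31G(d), 44.0 kcal/mol at ωB97X-D/def2-SVP and 44.4 kcal/mol at ωB97M-V/def2-TZVP. How far does each move from the level that made the geometries? Going from B3LYP-D3(BJ)/def2-SVP to M06-2X/6-31G(d)//B3LYP-D3(BJ)/def2-SVP, in electronic energy in the gas phase, raises the barrier, counted from the reactant at its lowest located minimum, by 10.5 kcal/mol. Likewise, going from B3LYP-D3(BJ)/def2-SVP to ωB97X-D/def2-SVP//B3LYP-D3(BJ)/def2-SVP, in electronic energy in the gas phase, raises the barrier, counted from the reactant at its lowest located minimum, by 6.1 kcal/mol.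

And the continuum media? Going from the gas phase to a conductor-like polarizable continuum model of acetonitrile at B3LYP-D3(BJ)/def2-SVP, in electronic energy, moves the barrier, counted from the reactant at its lowest located minimum, by 0.5 kcal/mol: the two values count as about the same. Next, going from the gas phase to the SMD (solvation model based on density) continuum model of acetonitrile at B3LYP-D3(BJ)/def2-SVP, in electronic energy, moves the barrier, counted from the reactant at its lowest located minimum, by 0.2 kcal/mol: the two values count as about the same. Then, going from the gas phase to a conductor-like polarizable continuum model of toluene at B3LYP-D3(BJ)/def2-SVP, in electronic energy, moves the barrier, counted from the reactant at its lowest located minimum, by 0.3 kcal/mol: the two values count as about the same. Finally, going from the gas phase to the SMD (solvation model based on density) continuum model of toluene at B3LYP-D3(BJ)/def2-SVP, in electronic energy, moves the barrier, counted from the reactant at its lowest located minimum, by 0.2 kcal/mol: the two values count as about the same.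

Where does the step lead? The path ends with a 5.6 kcal/mol reaction energy at ωB97M-V/def2-TZVP//B3LYP-D3(BJ)/def2-SVP in the gas phase, in electronic energy, between the minima at the two ends of the path. The step also carries a 2.3 kcal/mol reaction energy at B3LYP-D3(BJ)/def2-SVP in the gas phase, in electronic energy, between the minima at the two ends of the path. Last comes an 8.8 kcal/mol reaction energy at ωB97M-V/def2-TZVP//B3LYP-D3(BJ)/def2-SVP in the gas phase, in electronic energy, between the separate, relaxed molecules of the two sides. The blind forecast of 6.0 kcal/mol for the reaction energy in electronic energy between the separate, relaxed molecules of the two sides at ωB97M-V/def2-TZVP//B3LYP-D3(BJ)/def2-SVP in the gas phase was 2.8 kcal/mol too low.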